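Which groups sit on the reacting atoms of `C[C@@:2]1(Oc2ccccc2)[CH2:8][C:6](=O)[CH2:4]1>>C[C:2](Oc1ccccc1)=[CH2:4].O=[C:6]=[CH2:8]`? C2 carries a methyl group and a phenoxy group, C6 is the carbonyl carbon, and C4 and C8 are methylene carbons, each bonded to both C2 and C6. As drawn, from left to right, this step is a [2+2] cycloreversion of a cyclobutanone to a ketene and an alkene.

What is the molecule on the left? It is a ketone with a four-membered ring, and both substituents stand on the ring carbon that has no bond to the carbonyl carbon. The phenoxy oxygen links that ring carbon to an unsubstituted benzene ring.

What stands on the right? The alkene `[CH2:4]=[C:2](C)Oc1ccccc1` is an aryl enol ether, with its oxygen attached directly to the double bond, and `[CH2:8]=[C:6]=O` is ketene, the parent compound. The ring atoms divide between them: C2 and C4 belong to the alkene, C6 and C8 to ketene.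

Which bonds are gone? C8-C2 breaks, and C4-C6 breaks.

Which bonds are new? No bond joins two atoms that were unbonded on the left. C2-C4 rises to a double bond, and C8-C6 rises to a double bond.

The comparison is of electronic energies in the gas phase; the geometries come from B3LYP-D3(BJ)/def2-SVP and stay the same at both levels; reaction energies are differences between the separate, relaxed molecules of the two sides. From M06-2X/def2-TZVP to ωB97M-V/def2-TZVP this step's reaction energy goes from 21.6 kcal/mol to 23.8 kcal/mol; the shift is +2.2 kcal/mol. In this class, with 53 steps counted, the shift has its median at +2.3 kcal/mol; +2.0 kcal/mol to +2.7 kcal/mol holds eight of ten; this step, one of those counted, lies inside that span. As to a further step of the class, the reaction energy at ωB97M-V/def2-TZVP is estimated as the one at M06-2X/def2-TZVP plus 2.3 kcal/mol, allowing 0.4 kcal/mol, that span's farthest reach from its median; the margin tells how well the one level can stand in for the other in this class, not how accurate either is. Applied to this step, the rule turns 21.6 kcal/mol into 23.9 kcal/mol (plus 2.3 kcal/mol), against 23.8 kcal/mol at ωB97M-V/def2-TZVP, a gap of 0.1 kcal/mol, inside the margin.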